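`CN[O:5][CH2:9][O:2][CH:1](C)C`

Which bonds have to be made and broken among C1, O2, C9 and O5 in `CN[O:5][CH2:9][O:2][CH:1](C)C>>CN[O:5][CH:1](C)C.[O:2]=[CH2:9]`? This step is classed by the bonds that change in it: a carbon-oxygen bond forms, two carbon-oxygen bonds break and a carbon-oxygen single bond becomes a double bond; the other members are steps that start from one molecule, taken from two public data sets and computed anew, that share this pattern. The class takes in which changing bonds share an atom and leaves out all else in a structure; in size the members go up to 10 non-hydrogen atoms. The reactant `CN[O:5][CH2:9][O:2][CH:1](C)C` is an open chain of eight non-hydrogen atoms. At one end, a nitrogen carries a methyl group and one hydrogen, and this nitrogen is joined to O5. The chain runs from O5 to C9, a methylene carbon with two hydrogens and the one carbon of the molecule that bears two oxygens. From C9 it reaches O2, whose two neighbours are C9 and C1. C1 is a methine carbon with one hydrogen and two methyl groups, and with them it makes up an isopropyl group on O2. In the step, the C1-O2 bond breaks, the C9-O5 bond breaks, and the new C1-O5 bond forms, while C9-O2 rises to a double bond. At the saddle point the reacting atoms C1, O2, C9 and O5 form a ring of four atoms. One product is `CN[O:5][CH:1](C)C`, in which O5 bears the isopropyl group through C1 in place of C9. The other is formaldehyde, `[CH2:9]=[O:2]`, in which O2 is bonded to C9 alone. Both barriers count from the minimum at the reactant end of the path, at B3LYP-D3(BJ)/def2-SVP, with geometries and harmonic frequencies of that level, as an ideal gas at 298.15 K and 1 atm; in this class one molecule passes through the saddle point. Three terms lead from the electronic barrier to the free energy of activation: zero-point energy, thermal enthalpy, and minus the temperature times the entropy, each as a change. The electronic barrier of this step, 66.9 kcal/mol, becomes 64.4 kcal/mol in free energy: the correction amounts to -2.5 kcal/mol. The class is counted over 110 steps: their median correction is -2.1 kcal/mol, and four in five of them fall between -3.4 kcal/mol and -0.9 kcal/mol; the step told here lies inside that range. With 2.1 kcal/mol taken off, the electronic barrier met the barrier in free energy within 1.3 kcal/mol in at least four of five counted steps; the same serves for a further step of the class. Checked on this step itself: 64.8 kcal/mol from the rule, 64.4 kcal/mol from the calculation, a distance of 0.4 kcal/mol, inside the margin.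

How often such an estimate holds was counted on some computed cases of the class; for further cases it may hold less often.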